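In `Br[C:1]1=[CH:8][CH2:4][S:2][CH:5]=[CH:7]1>>Br/[C:1]([CH:8]=[CH2:4])=[CH:7]/[CH:5]=[S:2]`, a bromine atom on C1 is the one substituent of the six-membered ring. The ring neighbours of C1 are C8 and C7, each bearing one hydrogen. As drawn, from left to right, this step is a six-electron ring opening of a 2H-thiopyran, in which the bond from sulfur to the saturated ring carbon breaks, to an open-chain thiocarbonyl compound with a cis middle double bond. In the reactant, S2 is bonded to the methylene carbon C4 and to C5, and C4 is bonded to C8. C8-C1 and C7-C5 are the two ring double bonds. C4 bears two hydrogens, C5 bears one, and S2 carries nothing beyond its two ring bonds. S2-C4 breaks and the ring opens. S2-C5 rises to a double bond, so S2 is now a terminal thiocarbonyl sulfur bonded to C5 alone. C4-C8 rises to a double bond, which makes C4 a methylene end. C1-C7 rises to a double bond, the cis middle double bond of the chain, with bromine at C1. C8-C1 drops to a single bond, and C7-C5 drops to a single bond. On geometries from B3LYP-D3(BJ)/def2-SVP throughout: electronic energies in the gas phase, with barriers from the reactant at its lowest located minimum. This step's barrier is 29.6 kcal/mol at M06-2X/def2-TZVP and 30.8 kcal/mol at ωB97M-V/def2-TZVP: it moves by +1.2 kcal/mol. In its class the 290 steps computed alike have a median move of +1.2 kcal/mol; the middle eight tenths reach from +0.8 kcal/mol to +1.4 kcal/mol: this step lies inside that span. Take what M06-2X/def2-TZVP gives for the barrier of a next step computed alike, add the class's median, and the result estimates the ωB97M-V/def2-TZVP barrier within an allowance of 0.4 kcal/mol: of the steps counted, eight of ten or more bear that out. Left as they are, this step's two barriers are 1.2 kcal/mol apart; the median puts the sum at 30.8 kcal/mol, a distance of 0.0 kcal/mol: within the allowance. This step belongs to the 290 steps counted.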